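`C/[CH:1]=[N+:3](/C)[O-:6].CC(=O)OCC[C:4]#[CH:5]`

You have two bonds to make in this step, C1-C4 and O6-C5, and here is the reaction as drawn: `C/[CH:1]=[N+:3](/C)[O-:6].CC(=O)OCC[C:4]#[CH:5]>>CC(=O)OCC[C:4]1=[CH:5][O:6][N:3](C)[C@H:1]1C`. The step drawn here, read from left to right, is a 1,3-dipolar cycloaddition of a nitrone to an alkyne.

Now read the left side with me. The nitrone carries a methyl group and a hydrogen on C1, and C1 is joined to N3 by a double bond. N3 also bears a second methyl group and O6; the formal plus charge sits on N3 and the formal minus charge on O6. In the other partner, the triple bond lies between C4 and C5. C5 is the end of the chain and bears a hydrogen, while C4 carries two methylene groups that lead to the oxygen of an acetate ester. That ester group is drawn the same on both sides.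

And the right side? C1 is bonded to C4, C5 is bonded to O6, and a ring of five atoms closes: C1, C4, C5, O6 and N3. C1-N3 drops to a single bond, and C4-C5 is drawn double where the left side has it triple. N3-O6 is drawn single on both sides. Both formal charges are gone, and C1 is drawn as a stereocentre.

Before we walk the path, you need two conventions. Here the level is B3LYP-D3(BJ)/def2-SVP in the gas phase, energies are told in electronic energy and a barrier is measured from the complex of the two partners, save where something else is named. The bond orders are of Wiberg's kind, in the IAO basis.

We go from the reactant end, one question at a time. Stop at a point on the path: what do C1-C4 and O6-C5 look like there? At 26% of the stretch of the path in which the bonds change, the electronic energy at B3LYP-D3(BJ)/def2-SVP in the gas phase is 16.5 kcal/mol above the complex of the two partners, with C1-C4 at 2.37 Å (bond order 0.18), O6-C5 at 2.22 Å (0.20).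

Where does the transition state lie? The transition state is reached at 40% of the stretch of the path in which the bonds change.

How far have the bond changes come there? Judged by how far the bond changes have come at the transition state, 33% on average (under 40% early, over 60% late), the transition state is early; the per cent of the stretch says where it lies on the way, which is another measure.

How high does the transition state stand? The climb comes out as a 19.0 kcal/mol barrier in electronic energy above the complex of the two partners at B3LYP-D3(BJ)/def2-SVP in the gas phase, beside a 22.0 kcal/mol barrier in electronic energy above the complex of the two partners at ωB97M-V/def2-TZVP//B3LYP-D3(BJ)/def2-SVP in the gas phase.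

Past the transition state, how do C1-C4 and O6-C5 stand? At 96% of the stretch of the path in which the bonds change, the electronic energy at B3LYP-D3(BJ)/def2-SVP in the gas phase is 26.7 kcal/mol below the complex of the two partners, with C1-C4 at 1.58 Å (bond order 0.93), O6-C5 at 1.48 Å (0.98). The point at 96% of that stretch is not the path's end: its energy stands 11.8 kcal/mol above the minimum at the product end of the path. The calculation gives a reaction energy of -38.5 kcal/mol in electronic energy between the minima at the two ends of the path at B3LYP-D3(BJ)/def2-SVP in the gas phase.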